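Which atoms change partners in this step, and what can I carry over to a further step of the same kind?

Start with what sits on the reacting atoms in `C[O:2][C:9][CH2:6]F>>C[O:2]/[CH:9]=[CH:6]/F`. C9 carries a methoxy group through O2, and its only other neighbour is C6. C6 carries a fluorine and two hydrogens, one of them H6. The step drawn here, read from left to right, is a 1,2-shift of hydrogen in a singlet carbene. The reactant is a methoxycarbene with a fluoromethyl group on the carbene carbon, C9. The product is an alkene with the methoxy group on one end of the double bond and the fluorine on the other, drawn trans to each other. H6 passes from C6 to C9: H6-C9 is the new bond, and H6-C6 is lost. C6-C9 rises to a double bond. In the product, C9 holds the former H6 and O2, and C6 holds the fluorine and its one hydrogen.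

The energies are electronic, in the gas phase; reaction energies are differences between the reactant and the product, each at its lowest located minimum; the geometries come from B3LYP-D3(BJ)/def2-SVP and stay the same at both levels. This step's reaction energy reads -45.6 kcal/mol at M06-2X/def2-TZVP and -43.0 kcal/mol at ωB97M-V/def2-TZVP: the reaction energy shifts by +2.6 kcal/mol. Over 117 counted steps of this class, shifts run from +1.8 kcal/mol to +3.1 kcal/mol in eight cases of ten, with a median of +2.5 kcal/mol; this step is among those counted and lies inside that span. For a further step of this class, the estimate of the reaction energy at ωB97M-V/def2-TZVP is the value at M06-2X/def2-TZVP plus 2.5 kcal/mol, give or take 0.7 kcal/mol, that span's farthest reach from its median; it is the shift's spread that the margin measures: how near either level comes to the true value is another matter. Applied to this step, the rule turns -45.6 kcal/mol into -43.1 kcal/mol (plus 2.5 kcal/mol), where ωB97M-V/def2-TZVP gives -43.0 kcal/mol, 0.1 kcal/mol away, inside the margin.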